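`[C@@H:2]1([O:5][CH2:3][C:7]([c:1]2ccccc2)([c:9]2ccccc2)[O:4][CH2:6]1)[C:8]1NCCN=1`

On both sides of this step the same things hold: every bond, every ring, and the handedness at C2. Here is the molecule, drawn once for start and end alike: `[C@@H:2]1([O:5][CH2:3][C:7]([c:1]2ccccc2)([c:9]2ccccc2)[O:4][CH2:6]1)[C:8]1NCCN=1`. No bond forms or breaks: this is a 1,4-dioxane ring moving out of its chair. Going around the ring, the atoms run C7-C3-O5-C2-C6-O4, and O4 bonds back to C7. The neural network potential OrbMol v2 provided the coordinates and energies. C7 carries both phenyl rings, attached through C1 and C9. C2 carries one hydrogen and the imidazoline ring, attached through C8, the carbon bonded to both ring nitrogens. C3 and C6 hold only hydrogens, and O4 and O5 hold nothing outside the ring. The ring is the part that folds, with C7 and C2 carrying their groups along.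

The drawing leaves some things open. Which way does each group point at the start? What shape does the ring reach at the end? How high is the pass between them, and where does the end sit against the start?

Start with the groups. In the chair, C9 on C7 is equatorial, C1 on C7 is axial and C8 on C2 is axial. The path starts from this chair, which need not be the lower one. The potential was built to copy ωB97M-V/def2-TZVPD. Now follow the ring along the path. The ring begins as a chair and ends as a boat-like form. The total pucker of the ring moves from 0.55 Å through 0.56 Å at the saddle to 0.73 Å. Then come the energies. Gas-phase electronic energy is meant, counted from the starting form. The path crosses a saddle point 10.5 kcal/mol above the start. One starting conformer stands behind the barrier. The end lies 4.9 kcal/mol above the start. The boat-like form faces a return barrier of 5.6 kcal/mol. Other ways out of this chair, and the other chair, were not computed.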